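`O=[C:4]1CC=C[CH2:2][NH:8]1`

I start with the bonds. C4-N8 breaks. C2-H2 breaks. C4-H2 forms. C2-N8 rises to a double bond. That is the whole list, and I hold on to it.

Now the structures. The reactant is `O=[C:4]1CC=C[CH2:2][NH:8]1`, a six-membered ring. N8 sits between the carbonyl carbon C4 and the methylene carbon C2. H2 is one of the hydrogens on C2. The product is `[H]/[N:8]=[CH:2]/C=C\C[CH:4]=O`, an open chain. In it, C4 carries the former H2 and has become an aldehyde carbon. C2 and N8 are now an imine, with the hydrogen of N8 still in place. The alkene between them stays where it was drawn.

So the ring opens at the amide bond, and a hydrogen crosses over N8 from one neighbour to the other. I trace the reacting atoms at the saddle point: C2, H2, C4, N8. They form a ring of four atoms there. I commit to that picture and move on.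

What is open? How high is the climb to this saddle point? What does each level of theory say about it? And how does the product end compare in energy with the reactant end?

I need a convention before any energy. I fix it now: what follows is electronic energy at B3LYP-D3(BJ)/def2-SVP in the gas phase wherever nothing else is named, with each barrier counted from the minimum at the reactant end of the path.

The barriers come next, one level after another. For this hydrogen shift with ring opening, on the geometries optimised at B3LYP-D3(BJ)/def2-SVP, the saddle point's and those of the minima on both sides, the barrier in electronic energy above the minimum at the reactant end of the path in the gas phase comes to 88.3 kcal/mol at B3LYP-D3(BJ)/def2-SVP, 90.7 kcal/mol at M06-2X/def2-TZVP and 89.4 kcal/mol at ωB97M-V/def2-TZVP.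

Now the reaction energy, in the same order of levels. At the geometry's own level I note a reaction energy in electronic energy between the minima at the two ends of the path at B3LYP-D3(BJ)/def2-SVP in the gas phase that comes to 35.2 kcal/mol. The next single point yields a reaction energy in electronic energy between the minima at the two ends of the path at M06-2X/def2-TZVP//B3LYP-D3(BJ)/def2-SVP in the gas phase that comes to 35.2 kcal/mol. The remaining one returns a reaction energy in electronic energy between the minima at the two ends of the path at ωB97M-V/def2-TZVP//B3LYP-D3(BJ)/def2-SVP in the gas phase that comes to 34.8 kcal/mol.

Finally the shift of the barrier against the geometry's own level. Computed for this saddle point, going from B3LYP-D3(BJ)/def2-SVP to M06-2X/def2-TZVP//B3LYP-D3(BJ)/def2-SVP, in electronic energy in the gas phase, raises the barrier, counted from the minimum at the reactant end of the path, by 2.3 kcal/mol.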